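Here is all that a forecaster had to go on, and you have the same drawing in front of you: `c1ccc([C:7]#[N+:9][CH2-:6])cc1.CCOC(=O)[C:5]#[CH:1]>>CCOC(=O)[C:5]1=[CH:1][CH2:6][N:9]=[C:7]1c1ccccc1`. The forecaster thought at once that the molecule with the charged nitrogen should be rich in electrons and that the alkyne should be poor in them, drained by its ester group.

As drawn, from left to right, this step is a 1,3-dipolar cycloaddition of a nitrile ylide to an alkyne. Partner A is `[CH2-:6][N+:9]#[C:7]c1ccccc1`, which bears C6, C7 and N9, and partner B is `[CH:1]#[C:5]C(=O)OCC`, which bears C1 and C5.

Read the drawing with me before going on. In partner A, C7 carries the phenyl ring and a triple bond to N9. N9 bears a formal positive charge and is joined to the methylene carbon C6, which bears a formal negative charge. In partner B, the terminal carbon C1 is triply bonded to C5, and C5 carries the ester group. Which bonds must form? C7-C5 forms, and C6-C1 forms. The product as drawn holds a five-membered ring with one nitrogen in it. The triple bond between C5 and C1 is drawn as a double bond in the product, and N9 and C7 are drawn doubly bonded to each other.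

So what would a forecaster make of these structures? The forecaster reasoned that donation should run from partner A into partner B across a small frontier gap, so the barrier should be low. And where should the new bonding start? The forecaster expected the largest orbital coefficients on C6 and C1, so C6-C1 should be the leading bond. It reasoned that the phenyl group should spread the charge at C7 and delay C7-C5. You would then expect C6-C1 to be the shorter distance at the transition state and C7-C5 the longer one. The forecaster concluded that a strongly exothermic closure with a small barrier should have a transition state resembling the reactants, with both forming distances long. Early would be its word for that transition state. Each distance and the barrier would get a figure of its own from the forecaster.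

Now leave the forecast and open the calculation. What does each molecule bring to the encounter? Partner A offers the HOMO of partner A at -5.4 eV at B3LYP-D3(BJ)/def2-SVP and the LUMO of partner A at -1.6 eV at B3LYP-D3(BJ)/def2-SVP. Partner B offers the HOMO of partner B at -7.8 eV at B3LYP-D3(BJ)/def2-SVP and the LUMO of partner B at -1.3 eV at B3LYP-D3(BJ)/def2-SVP. Across the pair, the gap from the HOMO of partner B to the LUMO of partner A at B3LYP-D3(BJ)/def2-SVP, 6.2 eV, is larger than the gap from the HOMO of partner A to the LUMO of partner B at B3LYP-D3(BJ)/def2-SVP, 4.1 eV.

On to the energies. Here the level is ωB97M-V/def2-TZVP//B3LYP-D3(BJ)/def2-SVP in the gas phase, energies are told in electronic energy and a barrier is measured from the complex of the two partners, save where something else is named. The step as a whole comes out at a -94.0 kcal/mol reaction energy at ωB97M-V/def2-TZVP//B3LYP-D3(BJ)/def2-SVP in the gas phase, in electronic energy, between the minima at the two ends of the path. And what lies between the two ends? The path has a single stage. How high is the climb to its saddle point? One set of structures, the saddle point and the minima on both sides as optimised at B3LYP-D3(BJ)/def2-SVP, gives a barrier in electronic energy above the complex of the two partners in the gas phase of 4.2 kcal/mol at B3LYP-D3(BJ)/def2-SVP, 2.7 kcal/mol at PBE0-D3(BJ)/def2-TZVP, 6.6 kcal/mol at ωB97X-D/def2-SVP, 7.0 kcal/mol at ωB97X-D/def2-TZVP and 6.5 kcal/mol at ωB97M-V/def2-TZVP. The blind forecast of 7.0 kcal/mol for the barrier in electronic energy above the complex of the two partners at ωB97M-V/def2-TZVP//B3LYP-D3(BJ)/def2-SVP in the gas phase turned out 0.5 kcal/mol too high, which counts as a hit.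

Next, look at the saddle point itself, one forming bond at a time. The optimised structure has C7-C5 at 2.56 Å at the transition state. The forecast of 2.85 Å for C7-C5 turned out 0.29 Å too long. What about the other bond? Here the optimised structure has C6-C1 at 2.43 Å. The forecast of 2.20 Å for C6-C1 turned out 0.23 Å too short. For scale, you can set beside these C7-C5 at 1.49 Å at the product end of the path and C6-C1 at 1.49 Å.

How much electronic change has taken place by the saddle point? The charges are IAO charges and the bond orders are of Wiberg's kind, in the IAO basis, at B3LYP-D3(BJ)/def2-SVP. Start with the charge: partner A has given up 0.18 e of charge at the transition state, and partner B has taken up 0.18 e of charge at the transition state. Then turn to the bonds, where the optimised structure shows C7-C5 with a bond order of 0.13 at the transition state and C6-C1 with a bond order of 0.23. Beside them stand C5-C1 with a bond order of 2.62 and C6-N9 with a bond order of 1.43. And how far along the way to the product are the new bonds? C7-C5 has covered 11% of the way to its product bond order, and C6-C1 has covered 21% of the way to its product bond order. The two forming bonds have made 16% of their change in bond order on average. The blind forecast that the transition state would be early holds: the transition state is early.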